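`O/[CH:6]=[CH:2]/O.N[CH:9]=[O:7]`

Student: How high is the barrier for joining these two molecules into the oxetane, and what does each level of theory give for it?

Tutor: Begin with the ring of four reacting atoms at the saddle point: C9, O7, C2 and C6. The alkene `O/[CH:6]=[CH:2]/O` brings C6 and C2, each carrying a hydroxyl group. The amide `N[CH:9]=[O:7]` brings C9, which bears the amino group, and the carbonyl oxygen O7. Two bonds form: C9-C6 forms, and O7-C2 forms. In the drawn structures C2-C6 drops to a single bond, and C9-O7 drops to a single bond as well. The product `N[C@@H]1O[C@@H](O)[C@@H]1O` has these same atoms joined in a ring, with the amino group and both hydroxyl groups kept as substituents.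

The saddle point and the minima on both sides of it were optimised at B3LYP-D3(BJ)/def2-SVP; every other level is a single point on those structures. What remains open is a matter of energy. How high does the saddle point lie above the two separate molecules? And what does each of the other levels make of that height?

One convention comes ahead of any energy: what follows is electronic energy at B3LYP-D3(BJ)/def2-SVP in the gas phase wherever nothing else is named, with each barrier counted from the separated molecules. For the climb itself, keeping the structures of the saddle point and of the minima on both sides as B3LYP-D3(BJ)/def2-SVP gave them, the barrier in electronic energy above the separated molecules in the gas phase is 51.2 kcal/mol at B3LYP-D3(BJ)/def2-SVP, 55.9 kcal/mol at B3LYP/def2-SVP and 52.6 kcal/mol at ωB97M-V/def2-TZVP.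

Now set each of the other levels against the geometry's own, taking the one with the same basis set to begin with. Here, in electronic energy in the gas phase, the change from B3LYP-D3(BJ)/def2-SVP to B3LYP/def2-SVP//B3LYP-D3(BJ)/def2-SVP raises the barrier, counted from the separated molecules, by 4.6 kcal/mol. For the remaining level, in electronic energy in the gas phase, the change from B3LYP-D3(BJ)/def2-SVP to ωB97M-V/def2-TZVP//B3LYP-D3(BJ)/def2-SVP raises the barrier, counted from the separated molecules, by 1.4 kcal/mol.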